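`C[C:4]1=[C:6](Br)[CH2:8][O:7][S@@:3](=O)[CH2:5]1`

Notes to self: one saddle point, several honest ways to quote its barrier. Start with the drawing. A methyl group hangs on C4 and a bromine on C6, and those two carbons share the ring double bond. C8 is a methylene between C6 and O7. C5 is the other methylene, between C4 and S3, and S3 also carries a second oxygen, drawn double. The ring as drawn has six atoms: C4, C6, C8, O7, S3 and C5.

The whole step as drawn: `C[C:4]1=[C:6](Br)[CH2:8][O:7][S@@:3](=O)[CH2:5]1>>C[C:4]([C:6](Br)=[CH2:8])=[CH2:5].O=[S:3]=[O:7]`. As drawn, from left to right, this step is a retro-hetero-Diels-Alder loss of sulfur dioxide from a sultine to a diene.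

Going through it bond by bond, C5-S3 and C8-O7 break. C5-C4 and C6-C8 each rise to a double bond, O7-S3 also rises to a double bond, and C4-C6 drops to a single bond. At the transition state the reacting atoms form a ring of six atoms, exo.

How high should this be, from the structures alone? The forecaster reasoned that an electronically fragile ring should lose sulfur dioxide readily. It thought the methyl group and the bromine should slightly stabilise the developing diene. The forecaster expected a downhill step even in electronic energy, on the mistaken tally that two strong sulfur-oxygen double bonds and a conjugated diene should replace two ordinary single bonds; the sultine already has one of those sulfur-oxygen double bonds.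

Now for real numbers. The setting, unless another is named: electronic energy, ωB97M-V/def2-TZVP//B3LYP-D3(BJ)/def2-SVP, the gas phase, with a barrier measured from the reactant at its lowest located minimum. The climb itself comes out as a 28.0 kcal/mol barrier at ωB97M-V/def2-TZVP//B3LYP-D3(BJ)/def2-SVP in the gas phase, in electronic energy, above the reactant at its lowest located minimum. The blind forecast of 23.0 kcal/mol for the barrier in electronic energy above the reactant at its lowest located minimum at ωB97M-V/def2-TZVP//B3LYP-D3(BJ)/def2-SVP in the gas phase came out 5.0 kcal/mol too low.

The count can also start at the minimum where the path itself begins. That start gives a 25.3 kcal/mol barrier at ωB97M-V/def2-TZVP//B3LYP-D3(BJ)/def2-SVP in the gas phase, in electronic energy, above the minimum at the reactant end of the path.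

Next question: what does the method do to the number? Level after level on the same structures (the saddle point and the minima on both sides, from B3LYP-D3(BJ)/def2-SVP), the barrier in electronic energy above the reactant at its lowest located minimum in the gas phase reads 22.9 kcal/mol at B3LYP-D3(BJ)/def2-SVP, 22.0 kcal/mol at B3LYP-D3(BJ)/6-31G(d), 28.6 kcal/mol at M06-2X/def2-TZVP, 31.3 kcal/mol at ωB97X-D/def2-SVP and 28.0 kcal/mol at ωB97M-V/def2-TZVP. Taking the geometry's own level as the yardstick, set against B3LYP-D3(BJ)/def2-SVP, B3LYP-D3(BJ)/6-31G(d)//B3LYP-D3(BJ)/def2-SVP moves the barrier, counted from the reactant at its lowest located minimum, by 0.9 kcal/mol: the two values count as about the same; both barriers are in electronic energy in the gas phase. A second comparison on the same yardstick: set against B3LYP-D3(BJ)/def2-SVP, M06-2X/def2-TZVP//B3LYP-D3(BJ)/def2-SVP raises the barrier, counted from the reactant at its lowest located minimum, by 5.7 kcal/mol; both barriers are in electronic energy in the gas phase. And the third: set against B3LYP-D3(BJ)/def2-SVP, ωB97X-D/def2-SVP//B3LYP-D3(BJ)/def2-SVP raises the barrier, counted from the reactant at its lowest located minimum, by 8.4 kcal/mol; both barriers are in electronic energy in the gas phase.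

Last for the barrier, the medium. At B3LYP-D3(BJ)/def2-SVP, in electronic energy, a conductor-like polarizable continuum model of acetonitrile in place of the gas phase moves the barrier, counted from the reactant at its lowest located minimum, by 0.0 kcal/mol: the two values count as about the same. At B3LYP-D3(BJ)/def2-SVP, in electronic energy, the SMD (solvation model based on density) continuum model of acetonitrile in place of the gas phase moves the barrier, counted from the reactant at its lowest located minimum, by 0.2 kcal/mol: the two values count as about the same. Same question, the other solvent: at B3LYP-D3(BJ)/def2-SVP, in electronic energy, a conductor-like polarizable continuum model of toluene in place of the gas phase moves the barrier, counted from the reactant at its lowest located minimum, by 0.0 kcal/mol: the two values count as about the same. At B3LYP-D3(BJ)/def2-SVP, in electronic energy, the SMD (solvation model based on density) continuum model of toluene in place of the gas phase moves the barrier, counted from the reactant at its lowest located minimum, by 0.2 kcal/mol: the two values count as about the same.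

Where the step leads comes at the end of these notes. The step closes with an 11.4 kcal/mol reaction energy at ωB97M-V/def2-TZVP//B3LYP-D3(BJ)/def2-SVP in the gas phase, in electronic energy, between the separate, relaxed molecules of the two sides. The blind forecast of -10.0 kcal/mol for the reaction energy in electronic energy between the separate, relaxed molecules of the two sides at ωB97M-V/def2-TZVP//B3LYP-D3(BJ)/def2-SVP in the gas phase came out 21.4 kcal/mol too low. The path's own ends show a 4.2 kcal/mol reaction energy at ωB97M-V/def2-TZVP//B3LYP-D3(BJ)/def2-SVP in the gas phase, in electronic energy, between the minima at the two ends of the path. The geometry's own level gives a 6.9 kcal/mol reaction energy at B3LYP-D3(BJ)/def2-SVP in the gas phase, in electronic energy, between the minima at the two ends of the path.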